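The reactant end of the path holds two molecules, and the change drawn for them is `[CH:2]#[N+:3][CH2-:6].O=[N+]([O-])c1ccc([C:1]#[CH:4])cc1>>O=[N+]([O-])c1ccc([C:1]2=[CH:4][CH2:6][N:3]=[CH:2]2)cc1`. The step drawn here, read from left to right, is a 1,3-dipolar cycloaddition of a nitrile ylide to an alkyne.

The three-atom partner is a chain of C2, N3 and C6. C2 carries one hydrogen and a triple bond to N3. N3 bears the formal positive charge and is joined by a single bond to C6, a methylene carbon with the formal negative charge. The other partner is a terminal alkyne: C1 and C4 share a triple bond, C4 carries a hydrogen, and C1 carries a benzene ring with a nitro group in the para position.

Reading across the arrow, two new bonds are needed, C2-C1 and C6-C4. The drawing thus pairs C2 with the aryl-bearing carbon C1, and C6 with the hydrogen-bearing carbon C4. The product contains a five-membered ring. In that ring C1-C4 is drawn as a double bond, N3 is doubly bonded to C2 and singly bonded to C6, and C6 is a methylene group between N3 and C4. The nitro-substituted benzene ring remains attached to C1.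

Two conventions apply to the numbers below. In what follows, energies are given in electronic energy at B3LYP-D3(BJ)/def2-SVP in the gas phase and a barrier is counted from the complex of the two partners, unless something else is named. Throughout, by bond order is meant the Wiberg bond order in the IAO basis.

The carbon pairs to watch are C2 with C1 and C6 with C4. 3% of the way along the stretch of the path in which the bonds change, the electronic energy at B3LYP-D3(BJ)/def2-SVP in the gas phase lies 5.5 kcal/mol above the complex of the two partners; C2-C1 measures 2.79 Å (bond order 0.05), C6-C4 measures 2.66 Å (0.07).

Where does the transition state lie? 25% of the stretch of the path in which the bonds change lies before the transition state. How far have the bond changes come there? Judged by how far the bond changes have come at the transition state, 19% on average (under 40% early, over 60% late), the transition state is early; the per cent of the stretch says where it lies on the way, which is another measure. The calculation gives an 8.7 kcal/mol barrier in electronic energy above the complex of the two partners at B3LYP-D3(BJ)/def2-SVP in the gas phase for the climb to this transition state. Beside it stands a 10.4 kcal/mol barrier in electronic energy above the complex of the two partners at ωB97M-V/def2-TZVP//B3LYP-D3(BJ)/def2-SVP in the gas phase.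

Then C2-C1 and C6-C4 come into view again. 77% of the way along the stretch of the path in which the bonds change, the electronic energy at B3LYP-D3(BJ)/def2-SVP in the gas phase lies 42.0 kcal/mol below the complex of the two partners; C2-C1 measures 1.97 Å (bond order 0.75), C6-C4 measures 1.68 Å (0.93). The point at 77% of that stretch is not the path's end: its energy stands 46.3 kcal/mol above the minimum at the product end of the path. The calculation yields a -88.3 kcal/mol reaction energy in electronic energy between the minima at the two ends of the path at B3LYP-D3(BJ)/def2-SVP in the gas phase.

Do C6-C4 and C2-C1 change together or one after the other? Along the path C6-C4 changes before C2-C1. C6-C4 reaches half of its change at 42% of the stretch of the path in which the bonds change, while C2-C1 reaches half of its change at 59% of that stretch. Along the path the bonds change in one stage.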